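`FC(F)(F)c1cccc(/[C:7]([CH3:6])=[CH:2]/[CH:9]=[O:1])c1`

Notes to self, starting from the drawing. C6 is a methyl carbon on C7, and C7 also bears an aryl ring with a trifluoromethyl group meta to the attachment point. O1 is the aldehyde oxygen on C9, and C2 and C9 carry one hydrogen each. The whole step as drawn: `FC(F)(F)c1cccc(/[C:7]([CH3:6])=[CH:2]/[CH:9]=[O:1])c1>>FC(F)(F)c1cccc([C:7](=[CH2:6])/[CH:2]=[CH:9]\[OH:1])c1`. As drawn, from left to right, this step is a [1,5] sigmatropic shift of hydrogen from a methyl group, cis to the carbonyl group, to the oxygen of an enone or enal, giving a dienol.

The left side is an enal, with its double bonds at C7-C2 and C9-O1. The right side is a dienol, with its double bonds at C6-C7 and C2-C9 and a hydroxyl group on C9, made up of O1 and H6. Neither side carries a formal charge.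

One bond is new on the product side: H6-O1. One bond is gone: H6-C6. Along the chain C6, C7, C2, C9, O1, the hydrogen H6 starts at one end and finishes at the other. C6 starts with three hydrogens and finishes as a methylene end with two, while O1 starts with none and finishes with one.

The drawn bonds between those two ends alternate. C6-C7 rises to a double bond. C7-C2 drops to a single bond. C2-C9 rises to a double bond. C9-O1 drops to a single bond. Across the new double bond at C2-C9, the drawing puts O1 and C7 cis.

The level is B3LYP-D3(BJ)/def2-SVP in the gas phase, for geometries and harmonic frequencies too; the class is one in which one molecule becomes another; for both reaction energies the reactant side's energy is taken off the product side's: a difference between the reactant and the product, each at its lowest located minimum. For this step the calculation gives a reaction energy of 9.0 kcal/mol in electronic energy and of 9.6 kcal/mol with zero-point energy: its correction is +0.6 kcal/mol. Every vibration keeps some energy even at absolute zero, its zero-point energy; the number of molecules stays the same, so no free motion is traded for vibration: the correction comes from vibrations that have grown stiffer or softer. Taking every class together, over 14,077 computed steps in which one molecule becomes another, none larger than 26 non-hydrogen atoms, the median correction is 0.0 kcal/mol, four in five from -0.9 kcal/mol to +1.8 kcal/mol; for a step whose class is not counted, that gives: the electronic reaction energy as it stands, margin 1.8 kcal/mol. Within the class, over 153 counted steps, the correction has its median at +0.8 kcal/mol; +0.5 kcal/mol to +1.0 kcal/mol holds four of five; this step's own correction lies inside that range. On a further step of the class the estimate of the reaction energy with zero-point energy is its electronic reaction energy plus 0.8 kcal/mol, give or take 0.3 kcal/mol, that range's farthest reach from its median; a margin here is on the correction alone, not on the reaction energy's own accuracy. On this step the coarser rule adds nothing: 9.0 kcal/mol against 9.6 kcal/mol computed, 0.6 kcal/mol apart, inside the coarser rule's margin of 1.8 kcal/mol. The class's rule, worked likewise: 9.0 kcal/mol plus 0.8 kcal/mol gives 9.8 kcal/mol, 0.2 kcal/mol from the computed 9.6 kcal/mol, inside the class's margin of 0.3 kcal/mol; the nearer estimate is the class's.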